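What has to be known before anything else is what the drawing holds: `O=C(N1C(=O)N(CC1)[C:5](=O)/[CH:3]=[CH:6]/c1sccc1)C(C)(C)C.C(O)C[S-:2]>>C1(=O)N(CCN1C(C(C)(C)C)=O)/[C:5](=[CH:3]\[C@@H:6](c1cccs1)[S:2]CCO)[O-]`.

The forecaster thought first of the soft sulfur anion striking C6, with charge flowing through C3 onto the carbonyl at C5 to give an enolate. The drawing shows a conjugate addition of a thiolate to an unsaturated carbonyl compound. The forecaster was shown the structures, the changing bonds, the method and what was asked, but no number.

How willing is the acceptor? The forecaster judged it strongly activated. It reasoned that the ring carbonyl on the acyl-bearing nitrogen and the pivaloyl group on the other ring nitrogen would leave that nitrogen's lone pair donating little to C5. The forecaster expected a well stabilized enolate, mistakenly thinking that it could spread its charge into the neighbouring ring carbonyl, when the enolate shares that charge between C3 and the oxygen on C5.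

What stands against the attack? The thiophene ring on C6 should work slightly against it, because its conjugation with the double bond would be lost on attack and its donation would lower the electrophilicity of C6.

What does the sulfur give up? The forecaster reasoned that the hydroxyl group of the thiolate would hold charge on sulfur. It expected that hold to weaken as charge left sulfur, and this should raise the barrier a little. The forecaster reasoned that in the gas phase the thiolate would have no surroundings to shed during attack.

And the forming bond? The forecaster thought that a product with a delocalized anion would leave C6-S2 at the transition state longer than its final value.

How high, then, is the barrier? Both energies and geometries rest on the neural network potential OrbMol v2. The potential aims to copy ωB97M-V with def2-TZVPD. A small network taught on similar steps at the potential's target DFT level corrected both geometries and energies. The measure is gas-phase electronic energy, from the complex of both partners. The calculation arrives at a barrier that comes to 1.7 kcal/mol. The blind guess of 5.0 kcal/mol for the barrier was 3.3 kcal/mol too high. The barrier counts from a single arrangement and conformer of the partners, and a lower one is not ruled out.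

And the energy of the whole step? Next comes an energy change of -11.7 kcal/mol between the path's two minima.

How far have the bonds changed at the saddle point? The charges and the Wiberg bond orders were taken from GFN2-xTB. As drawn, C6-S2 forms, C3-C6 becomes single, C5-C3 becomes double, and the bond from C5 to its oxygen becomes single. The computed structure shows C6-S2 with a bond order of 0.40 in the transition state, C3-C6 with a bond order of 1.40 and C5-C3 with a bond order of 1.24.

Which way has charge gone between the partners? The hydroxyethanethiolate has given up electron density at the transition state, and the substrate has taken up electron density at the transition state.

One distance remains to be asked about. The optimised structures have C6-S2 measuring 1.88 Å at the product end and C6-S2 at 2.37 Å at the saddle. The guess of 2.42 Å for C6-S2 turned out 0.05 Å too long. A hydrogen bond that is not drawn joins a hydroxyl hydrogen to an oxygen (one bond from C5) at the saddle point and at the end. In one direction, forward or back, the barrier is near the error of the method. The saddle point lies below the separated partners.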